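`Cl[C:1]([CH:9]=[CH2:2])=[CH2:8].c1cc(C[CH:6]=[O:7])ccn1`

We begin with the ring of six atoms in which the bonds change: C8, C1, C9 and C2 come from `Cl[C:1]([CH:9]=[CH2:2])=[CH2:8]`, and C6 and O7 come from `c1cc(C[CH:6]=[O:7])ccn1`. Let us write one path out in full: `Cl[C:1]([CH:9]=[CH2:2])=[CH2:8].c1cc(C[CH:6]=[O:7])ccn1>>Cl[C:1]1=[CH:9][CH2:2][O:7][C@@H:6](Cc2ccncc2)[CH2:8]1`. Chlorine stands on C1, and C8 and C2 are the two open ends of the four-carbon chain. The carbonyl group C6-O7 has to bridge those two ends, and there are two ways of laying it across them.

In the meta pairing, C8-C6 forms and C2-O7 forms. In the para pairing, C2-C6 forms and C8-O7 forms. Whichever pairing we draw, C6-O7 drops to a single bond, C1-C9 rises to a double bond, and C8-C1 and C9-C2 drop to single bonds. Each pairing then goes by two names, endo and exo, which gives us four paths on the board: the endo meta path ends at `Cl[C:1]1=[CH:9][CH2:2][O:7][C@@H:6](Cc2ccncc2)[CH2:8]1`, the exo meta path at `Cl[C:1]1=[CH:9][CH2:2][O:7][C@H:6](Cc2ccncc2)[CH2:8]1`, the endo para path at `Cl[C:1]1=[CH:9][CH2:2][C@@H:6](Cc2ccncc2)[O:7][CH2:8]1` and the exo para path at `Cl[C:1]1=[CH:9][CH2:2][C@H:6](Cc2ccncc2)[O:7][CH2:8]1`. Within each pairing the endo and exo products are drawn as mirror images, but the hand shown is arbitrary, and each path gives both enantiomers. Each product is a six-membered ring with chlorine on its double bond. In the two meta products the ring oxygen is bonded to C2, and in the two para products it is bonded to C8.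

Three questions go up next to the drawing. How far have the new bonds come at each transition state? How high is each barrier? And what can we say about the four transition states when we set them side by side?

Before we speak of progress, one convention: bond orders are Wiberg bond orders in the IAO basis, at B3LYP-D3(BJ)/def2-SVP.

We take the endo meta path to its saddle point, where the structure has C8-C6 at 2.07 Å and C2-O7 at 2.02 Å at the transition state of the endo meta path. There, C8-C6 has covered 46% of the way to its product bond order, and C2-O7 has covered 36% of the way to its product bond order.

We keep the meta pairing and turn to exo, where the optimised structure shows C8-C6 at 2.02 Å and C2-O7 at 2.08 Å at the transition state of the exo meta path. Here, C8-C6 has covered 49% of the way to its product bond order, and C2-O7 has covered 33% of the way to its product bond order.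

Now the para pairing, where carbon and oxygen swap the ends of the chain. The endo para saddle point has C2-C6 at 2.02 Å and C8-O7 at 2.04 Å at the transition state of the endo para path. In that structure, C2-C6 has covered 48% of the way to its product bond order, and C8-O7 has covered 36% of the way to its product bond order.

The exo para saddle point comes with C2-C6 at 2.06 Å and C8-O7 at 2.03 Å at the transition state of the exo para path. Here, C2-C6 has covered 47% of the way to its product bond order, and C8-O7 has covered 37% of the way to its product bond order.

Now we put energies on these four saddle points. Unless something else is named, barriers are counted from the separated molecules and given in electronic energy, in the gas phase, at ωB97M-V/def2-TZVP//B3LYP-D3(BJ)/def2-SVP. The calculation starts us off with a barrier of 22.8 kcal/mol in electronic energy above the separated molecules at ωB97M-V/def2-TZVP//B3LYP-D3(BJ)/def2-SVP in the gas phase on the endo meta path. Its partner with the same pairing of bonds shows a barrier of 22.9 kcal/mol in electronic energy above the separated molecules at ωB97M-V/def2-TZVP//B3LYP-D3(BJ)/def2-SVP in the gas phase on the exo meta path. The other pairing of bonds comes to a barrier of 24.8 kcal/mol in electronic energy above the separated molecules at ωB97M-V/def2-TZVP//B3LYP-D3(BJ)/def2-SVP in the gas phase on the endo para path. Beside it we write a barrier of 25.8 kcal/mol in electronic energy above the separated molecules at ωB97M-V/def2-TZVP//B3LYP-D3(BJ)/def2-SVP in the gas phase on the exo para path.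

Let us put the two meta paths next to each other: the barrier in electronic energy above the separated molecules at ωB97M-V/def2-TZVP//B3LYP-D3(BJ)/def2-SVP in the gas phase of the endo meta path and that of the exo meta path lie 0.1 kcal/mol apart, which counts as about the same. The endo meta path and the exo meta path lie too close to name a winner.

And the para paths, set against the endo meta path? From the endo para path to the endo meta path the barrier in electronic energy above the separated molecules at ωB97M-V/def2-TZVP//B3LYP-D3(BJ)/def2-SVP in the gas phase goes down by 2.0 kcal/mol, from 24.8 kcal/mol to 22.8 kcal/mol. Turning to exo para, from the exo para path to the endo meta path the barrier in electronic energy above the separated molecules at ωB97M-V/def2-TZVP//B3LYP-D3(BJ)/def2-SVP in the gas phase goes down by 3.0 kcal/mol, from 25.8 kcal/mol to 22.8 kcal/mol. Over all four paths the calculation finds a range of 3.0 kcal/mol between the lowest and the highest value of the barrier in electronic energy above the separated molecules at ωB97M-V/def2-TZVP//B3LYP-D3(BJ)/def2-SVP in the gas phase in the series.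

What of the product side of each path? In rising order of the reaction energy in electronic energy between the separate, relaxed molecules of the two sides at ωB97M-V/def2-TZVP//B3LYP-D3(BJ)/def2-SVP in the gas phase: the endo meta path, -30.2 kcal/mol, and the exo meta path, -30.2 kcal/mol, and the endo para path, -29.9 kcal/mol, and the exo para path, -29.7 kcal/mol, about the same. The small gap between the two mirror-image para products can only come from the conformers computed.

Back to the transition states themselves, one question at a time. Where on its path does each one stand? The transition state is central in all four paths. And on the exo meta path, which of the two new bonds has come further? At the transition state of the exo meta path, C8-C6 is further along than C2-O7.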